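In `COC(=O)O[C:8]([CH2:7][CH2:2][CH:5]=[CH2:6])=[CH2:9]>>COC(=O)O[C:8](=[CH2:7])[CH2:9][CH2:6][CH:5]=[CH2:2]`, a methyl carbonate group sits on C8, joined to it through an oxygen atom. Every other reacting atom carries hydrogen alone: C9 and C6 are methylene ends, C7 and C2 are methylene carbons within the chain, and C5 bears one hydrogen.

As drawn, from left to right, this step is a Cope rearrangement.

The reactant, `C=CCCC(=C)OC(=O)OC`, is an open-chain diene. Its six reacting carbons run in the order C9, C8, C7, C2, C5, C6. The double bonds C8-C9 and C6-C5 stand at the two ends of this chain, and the methylene carbons C7 and C2 lie between them. The carbonate group makes the C8-C9 end an enol carbonate, while the C6-C5 end is a plain vinyl group.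

The six carbons can also be read as two units of three, C9, C8, C7 and C6, C5, C2, with C8 and C5 at their centres. The carbonate group stands on the centre of one unit, and a hydrogen stands on the centre of the other. In the reactant, C2-C7 links the two units. In the step, C6-C9 forms, joining the two methylene ends. C2-C7 breaks, cutting the chain between the two inner methylene carbons. C7-C8 rises to a double bond, and C5-C2 rises to a double bond. C8-C9 drops to a single bond, and C6-C5 drops to a single bond.

The carbonate group stays on C8 throughout, and none of its own bonds is among those that change. In the product, C8 is doubly bonded to C7, which is now a methylene end. C9 and C6 are now the methylene carbons within the chain, and C2 is the new methylene end beside C5. The unlabelled structure of the product, `C=CCCC(=C)OC(=O)OC`, is the same as that of the reactant, `C=CCCC(=C)OC(=O)OC`, and the labels alone tell the two sides apart. In the calculation, the reacting atoms C2, C5, C6, C9, C8 and C7 form a ring of six atoms at the saddle point, and the shape of that ring is a boat.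

How far a bond has come means the share that it has made of its change in Wiberg bond order between the path's two ends; energies are electronic, at B3LYP-D3(BJ)/def2-SVP, in the gas phase, counted from the minimum at the reactant end of the path. This step's barrier is 38.9 kcal/mol and its reaction energy +0.4 kcal/mol. At the saddle point C6-C9 measures 2.14 Å (bond order 0.44) and C2-C7 measures 2.15 Å (bond order 0.44). 50%: so far, on the mean, the two forming and breaking bonds have come at the saddle point; over 509 steps of the class, computed alike, the median is 49%, and the middle eight tenths run from 47% to 53%: this step lies inside that span. Cut in two at their median reaction energy, -2.0 kcal/mol, these steps part so: the half with the lower reaction energies has its saddle points at a median of 48%, the other half at 50%: in this class the bonds have come less far at the saddle points of the steps with the lower reaction energies; this step is of the half with the higher reaction energies. Its class beside two others computed alike, in the order of their median reaction energies; each gives that median and the median of how far the bonds have come at the saddle points: 149 steps of the kind a 1,3-dipolar cycloaddition of a nitrile imine to an alkyne: -107.9 kcal/mol, 15%; 142 steps of the kind a loss of carbon dioxide from a beta-lactone ([2+2] cycloreversion to an alkene): -14.7 kcal/mol, 59%; this step's own class, 509 steps: -2.0 kcal/mol, 49%. Eight of ten or more of the steps of this step's class keep within 4 points of its median; allow for as much on a next step of the class; less far the lower that next step's reaction energy.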